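`C/[CH:5]=[CH:9]/[CH:4]=[CH:7]/Cl.C[CH:2]=[O:1]`

Six atoms make up the ring in which the bonds change: C5, C9, C4 and C7 from the open chain, C2 and O1 from the carbonyl partner. Whole reaction with labels, for later: `C/[CH:5]=[CH:9]/[CH:4]=[CH:7]/Cl.C[CH:2]=[O:1]>>C[C@@H:5]1[CH:9]=[CH:4][C@H:7](Cl)[C@H:2](C)[O:1]1`.

The diene is `C/C=C/C=C/Cl`, labelled `C/[CH:5]=[CH:9]/[CH:4]=[CH:7]/Cl`: a chain of five carbons with a methyl group at one end and a chlorine at the other. Reading along it, the methyl group sits on C5, C5 is double-bonded to C9, C9 is single-bonded to C4, C4 is double-bonded to C7, and C7 carries the chlorine. Both double bonds are drawn trans, and each of the four chain atoms carries one hydrogen. The other partner is acetaldehyde, `CC=O`, labelled `C[CH:2]=[O:1]`: C2 is the carbonyl carbon, with a methyl group and one hydrogen on it, and O1 is the carbonyl oxygen.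

Now the step itself. C7-C2 forms, joining the chlorine-bearing end of the diene to the carbonyl carbon. C5-O1 forms in the same step, joining the methyl-bearing end to the oxygen. C2-O1 drops to a single bond, C7-C4 drops to a single bond, C9-C5 drops to a single bond, and C4-C9 rises to a double bond. The approach taken here is endo.

The product `C[C@@H]1C=C[C@H](Cl)[C@H](C)O1` is a six-membered ring with one oxygen, a dihydropyran. Labelled, it is `C[C@@H:5]1[CH:9]=[CH:4][C@H:7](Cl)[C@H:2](C)[O:1]1`, and going round it gives O1, C2, C7, C4, C9, C5 and back to O1. The aldehyde's methyl group stays on C2, next to O1. The chlorine stays on C7, next to C2. The diene's methyl group stays on C5, on the other side of O1. C2, C7 and C5 are drawn as stereocentres, each with one hydrogen.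

For this reaction's class there is a card, counted over 34 reactions that we computed ourselves; as drawn, each is a hetero-Diels-Alder reaction of a diene with a heterodienophile, and each has a path that joins its two ends; all of them are computed here along the path that takes the endo approach, form pairings other than those of a cyclopentadiene, a furan, butadiene, a 1-substituted open-chain diene or a 2-substituted open-chain diene with an aliphatic aldehyde, and have 7 to 9 non-hydrogen atoms in all. The level is ωB97M-V/def2-TZVP//B3LYP-D3(BJ)/def2-SVP in the gas phase, the energies are electronic, and a barrier counts from the separated molecules. From 11.8 kcal/mol to 19.4 kcal/mol run the middle eight tenths of the card's barriers; the median of all is 13.6 kcal/mol. With each member left out in turn, the median of the others misses its barrier by 2.8 kcal/mol on the mean and comes within two kcal/mol for 59% of them. This reaction's own estimate, made without it, is 13.5 kcal/mol. The calculation gives a barrier of 23.3 kcal/mol. Among the card's barriers this one lies over the upper end of the span that holds eight of ten. The estimate missed by 9.8 kcal/mol, too low; that is larger than the card's mean error of 2.8 kcal/mol. At the saddle point, for C7-C2 the card's middle eight tenths run from 1.66 Å to 1.97 Å, the card's estimate is 1.93 Å, the calculated length 2.05 Å; for C5-O1 the card's middle eight tenths run from 2.06 Å to 2.64 Å, the card's estimate is 2.57 Å, the calculated length 2.01 Å. Judged by how far the bond changes have come, the transition state is central.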